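The groups at the reacting atoms can be read from the drawing: `O=C1CC[N+:2](=[CH2:4])[N-:5]1.C1CC1[CH:3]=[CH2:6]>>O=C1CC[N:2]2[CH2:4][CH2:6][C@H:3](C3CC3)[N:5]12`. The step drawn here, read from left to right, is a 1,3-dipolar cycloaddition of an azomethine imine to an alkene. In `[CH2:4]=[N+:2]1CCC(=O)[N-:5]1`, a five-membered ring holds N2 and N5, bonded to each other, with two methylene groups and a carbonyl group completing it. N5 bears the formal negative charge and is bonded directly to the carbonyl carbon. N2 bears the formal positive charge and carries C4, an exocyclic methylene carbon joined to it by a double bond. In the alkene `[CH2:6]=[CH:3]C1CC1`, C3 carries a cyclopropyl group and one hydrogen, and C6 is a terminal methylene carbon. Two bonds form: C4-C6 forms between the two methylene carbons, and N5-C3 forms between the negatively charged nitrogen and the carbon bearing the cyclopropyl group. C4-N2 drops to a single bond, and C6-C3 drops to a single bond. The product `O=C1CC[N:2]2[CH2:4][CH2:6][C@H:3](C3CC3)[N:5]12` has a new five-membered ring of N2, C4, C6, C3 and N5, fused to the original ring along the nitrogen-nitrogen bond, and it carries no formal charges. C3 now bears N5, and it is a stereocentre as drawn. On geometries from B3LYP-D3(BJ)/def2-SVP throughout: electronic energies in the gas phase, with barriers from the separated molecules. From B3LYP/def2-SVP to B3LYP-D3(BJ)/def2-SVP this step's barrier goes from 11.8 kcal/mol to 2.1 kcal/mol: by -9.7 kcal/mol. In its class, 339 steps computed alike, the same change comes to -9.6 kcal/mol in the median and to between -10.8 kcal/mol and -8.3 kcal/mol in eight of ten: this step lies inside that span. For a next step of this class computed alike, add the class's median to its barrier at B3LYP/def2-SVP and allow 1.3 kcal/mol either way for the barrier at B3LYP-D3(BJ)/def2-SVP: in eight of ten cases or more a counted step stayed within the allowance. With no median added, this step's two barriers, 11.8 kcal/mol and 2.1 kcal/mol, are 9.7 kcal/mol apart; counting the median in, the sum is 2.2 kcal/mol, the distance 0.1 kcal/mol: within the allowance. This step belongs to the 339 steps counted.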